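Nothing here goes on trust, and the drawing comes first: `C[O:6][C:4](C)(C)[CH2:1]C>>C[O:6][C@@H:1](C)[CH:4](C)C`. On the left, C4 carries two methyl groups and the methoxy group through O6. Its neighbour C1 carries one methyl group, the hydrogen H1 and a further hydrogen. On the right, O6 stands on C1 and the former H1 stands on C4. C1-H1 and C4-O6 break. C4-H1 and C1-O6 form. The reacting atoms make a ring of four atoms at the transition state.

From these structures one would expect the two moving groups to behave very differently. The forecaster reasoned that O6 would leave C4 readily, with two methyl groups there to help a developing positive charge. H1 should move only once C4 had become electron-poor, so C4-O6 should change before C1-H1. The forecaster pictured a path in two stages: C4-O6 stretching would come in the first, and H1 would slide to C4 in the second. The forecaster concluded that the transition state would be late, since the step should cost energy and H1 should move after O6. The forecaster inferred the barrier from H1 and O6 bridging two saturated carbons.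

The terms of the count come next. What follows is electronic energy at B3LYP-D3(BJ)/def2-SVP in the gas phase wherever nothing else is named, with each barrier counted from the minimum at the reactant end of the path. Bond orders are Wiberg bond orders in the IAO basis.

Take C4-O6: how long is it at the opening point of the stretch, and how high is the energy there? At 4% of the stretch of the path in which the bonds change the electronic energy at B3LYP-D3(BJ)/def2-SVP in the gas phase is 39.7 kcal/mol above the minimum at the reactant end of the path, with C4-H1 at 2.15 Å (bond order 0.00), C1-O6 at 2.38 Å (0.01), C1-H1 at 1.11 Å (0.93), C4-O6 at 1.90 Å (0.72).

Is the path cut into parts at all? The blind forecast that the path would run in two stages does not hold: the path has a single stage.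

Do C4-O6 and C1-O6 run apart, with O6 between its two carbons? Along the path C1-O6 lags behind C4-O6. As to the sequence of the carbon-oxygen and carbon-hydrogen changes, the blind forecast that C4-O6 would change before C1-H1 along the path has the numbers leaning its way: they put C4-O6 ahead, though not by enough on every measure for a firm call.

And the two bonds to H1: do they move in step? Along the path C1-H1 and C4-H1 change together.

Now look at H1 between C1 and C4: how do its two bonds stand at the middle of the stretch? At 50% of the stretch of the path in which the bonds change the electronic energy at B3LYP-D3(BJ)/def2-SVP in the gas phase is 89.3 kcal/mol above the minimum at the reactant end of the path, with C4-H1 at 1.67 Å (bond order 0.14), C1-O6 at 2.18 Å (0.09), C1-H1 at 1.25 Å (0.69), C4-O6 at 2.28 Å (0.34). The point at 50% of that stretch is not the path's end: its energy stands 89.0 kcal/mol above the minimum at the product end of the path. The whole step has a reaction energy in electronic energy between the minima at the two ends of the path at B3LYP-D3(BJ)/def2-SVP in the gas phase that comes to 0.3 kcal/mol.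

Where does the transition state lie? The transition state comes at 58% of the stretch of the path in which the bonds change.

How high is that saddle point? The calculation comes to a barrier of 97.6 kcal/mol in electronic energy above the minimum at the reactant end of the path at ωB97M-V/def2-TZVP//B3LYP-D3(BJ)/def2-SVP in the gas phase, and beside it stands a barrier of 95.6 kcal/mol in electronic energy above the minimum at the reactant end of the path at B3LYP-D3(BJ)/def2-SVP in the gas phase. Against that figure, the blind forecast of 58.0 kcal/mol for the barrier in electronic energy above the minimum at the reactant end of the path at B3LYP-D3(BJ)/def2-SVP in the gas phase lies 37.6 kcal/mol under the calculated value. The blind forecast that the transition state would be late does not hold: judged by how far the bond changes have come at the transition state, 47% on average (under 40% early, over 60% late), the transition state is central; the per cent of the stretch says where it lies on the way, which is another measure.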